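The bonds to watch in `COC(=O)C[N+:3](=[CH2:4])[CH-:8]/[CH:10]=[C:7](/C)[CH3:6]>>COC(=O)C[N:3]([CH3:4])/[CH:8]=[CH:10]\[C:7](C)=[CH2:6]` are H6-C6, which breaks, and H6-C4, which forms. The step drawn here, read from left to right, is a [1,6] shift of hydrogen from a methyl group, cis to the dipole on the far carbon of the vinyl group, to the methylene end of a vinyl azomethine ylide, giving an N-methyl-1-aminodiene.

The hydrogen is not the only thing that has to change. Reading the two sides, C6-C7 rises to a double bond and C7-C10 drops to a single bond. C10-C8 rises to a double bond, and N3-C4 drops to a single bond. The drawn reactant puts a formal positive charge on N3 and a formal negative charge on C8. C4 starts as a methylene on N3 and ends as a methyl group. C6 starts as a methyl group on C7, which carries a second methyl group. N3 also bears a methylene group that carries the methyl ester.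

What has to be known? Start with the distances: where does H6 stand between its two carbons? The optimised structure has H6-C6 at 1.11 Å at the reactant end of the path. The saddle point holds 1.55 Å for H6-C4 and 1.26 Å for H6-C6 at the transition state.

Lengths of two different bonds leave open how far each has changed. Bond orders are Wiberg bond orders in the IAO basis and charges are IAO charges, at B3LYP-D3(BJ)/def2-SVP. The transition state has an H6-C4 bond order of 0.32 at the transition state and an H6-C6 bond order of 0.61. How do the two compare in progress? H6-C6 and H6-C4 are about equally far along at the transition state. In numbers, H6-C4 stands at 32% of its change in bond order at the transition state, and H6-C6 stands at 33% of its change in bond order.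

What of the chain and the nitrogen? The same structure has a C6-C7 bond order of 1.25 and a C7-C10 bond order of 1.46. Beside these stand a C10-C8 bond order of 1.40 and an N3-C4 bond order of 1.21.

Does the charge on the moving hydrogen change on the way? The calculation places 0.13 e on H6 at the reactant end of the path and 0.14 e on H6 at the transition state.

Where on the path does this point lie? The saddle point is early. The path has a single stage.

That leaves the energies. The setting, unless another is named: electronic energy, ωB97M-V/def2-TZVP//B3LYP-D3(BJ)/def2-SVP, the gas phase, with a barrier measured from the minimum at the reactant end of the path. How high is the barrier? The climb comes out as a barrier of 6.1 kcal/mol at ωB97M-V/def2-TZVP//B3LYP-D3(BJ)/def2-SVP in the gas phase, in electronic energy, above the minimum at the reactant end of the path. Where does the step end? It closes with a -29.0 kcal/mol reaction energy at ωB97M-V/def2-TZVP//B3LYP-D3(BJ)/def2-SVP in the gas phase, in electronic energy, between the minima at the two ends of the path.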